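Start with the azomethine ylide `C/[N+:2]([CH2-:3])=[CH:5]/[C:10](C)=O`. N2 carries a methyl group and stands between two carbons. C3 is a methylene end with a formal negative charge. C5 is double-bonded to N2, holds one hydrogen and bears the acetyl group through C10. The partner is the alkyne `C[C:8]#[C:6]CC#N`, and its two ends differ: C8 carries a methyl group and C6 a cyanomethyl group.

What can these two molecules do? C3 and C5 must each bond to one alkyne carbon, and there are two ways to pair them. Path 2 is `C/[N+:2]([CH2-:3])=[CH:5]/[C:10](C)=O.C[C:8]#[C:6]CC#N>>C[N:2]1[CH2:3][C:8](C)=[C:6](CC#N)[C@@H:5]1[C:10](C)=O`: C3-C8 and C5-C6 form. Path 1 is `C/[N+:2]([CH2-:3])=[CH:5]/[C:10](C)=[O:7].C[C:8]#[C:6]CC#N>>C[N:2]1[CH2:3][C:6](CC#N)=[C:8](C)[C@H:5]1[C:10](C)=[O:7]`: C3-C6 and C5-C8 form. Two bonds form on each path, and in both products the alkyne bond between C6 and C8 has become a double bond and the double bond between N2 and C5 has become a single bond.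

Which pairing should have the lower barrier? The forecaster judged that the two alkyne carbons would differ only weakly in their frontier orbitals. The forecaster reasoned that the acetyl-bearing end C5 would seek the methyl-bearing C8. It reasoned that the open methylene end C3 could then take C6 and its cyanomethyl group. The forecaster expected that an acetyl oxygen turned toward the substituent on C8 would penalise a cyanomethyl group more than a methyl group. The forecaster thought that the cyanomethyl group might give path 2 a small electronic advantage. The forecaster expected that this advantage would be outweighed. The forecaster expected that path 1 would have the lower barrier.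

Now the barriers. Energies are given in electronic energy at ωB97M-V/def2-TZVP//B3LYP-D3(BJ)/def2-SVP in the gas phase and a barrier is counted from the separated molecules, unless something else is named. The blind forecast that path 1 would have the lower barrier does not hold: the barrier in electronic energy above the separated molecules at ωB97M-V/def2-TZVP//B3LYP-D3(BJ)/def2-SVP in the gas phase on path 2, 5.3 kcal/mol, and that on path 1, 5.8 kcal/mol, are about the same.

How far apart do the two saddle points lie? Set side by side, the barrier in electronic energy above the separated molecules at ωB97M-V/def2-TZVP//B3LYP-D3(BJ)/def2-SVP in the gas phase of path 1 and that of path 2 lie 0.5 kcal/mol apart, which counts as about the same. Path 2 and path 1 lie too close to name a winner.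

What do the two saddle points look like? In each, the acetyl group is s-cis: its oxygen stands on the same side of its bond to C5 as the double bond from C5 to N2. By bond order is meant the Wiberg bond order in the IAO basis, by charge the IAO charge, at B3LYP-D3(BJ)/def2-SVP. For the position along the path, the transition state is early in both paths. The two paths are about the same in the mean share of their change in bond order that the two forming bonds have made, the charge on C5, the charge on C3 and the synchronicity, all at the transition state.

Where, then, do the two structures differ? Each alkyne carbon keeps its own group on both paths, but the partners change. On path 2, C6 is bonding to C5 and C8 to C3. On path 1, C6 is bonding to C3 and C8 to C5. On path 2 the calculation finds a charge of -0.09 e on C6 at the transition state of path 2 and a charge of -0.05 e on C8. Path 1 has a charge of -0.10 e on C6 at the transition state of path 1 and a charge of -0.04 e on C8.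

What about the products? Path 2 leads to `CC(=O)[C@H]1C(CC#N)=C(C)CN1C`, with the methyl-bearing carbon joined to the ring methylene. Path 1 leads to `CC(=O)[C@@H]1C(C)=C(CC#N)CN1C`, with the cyanomethyl-bearing carbon in that place. Both hold a five-membered ring with one nitrogen. The reaction energy in electronic energy between the separate, relaxed molecules of the two sides at ωB97M-V/def2-TZVP//B3LYP-D3(BJ)/def2-SVP in the gas phase on path 2, -72.9 kcal/mol, and that on path 1, -72.6 kcal/mol, are about the same.

These two saddle points have a second pair of barriers as well: the barrier in electronic energy above the separated molecules at B3LYP-D3(BJ)/def2-SVP in the gas phase on path 2, 1.6 kcal/mol, and that on path 1, 2.1 kcal/mol, are about the same.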